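`[CH:8]#[N+:4][O-:3].C1C[C:5](=[O:1])C1>>C1C[C:5]2(C1)[O:3][N:4]=[CH:8][O:1]2`

`Cl[C:8]#[N+:4][O-:3].C1C[C:5](=[O:1])C1>>Cl[C:8]1=[N:4][O:3][C:5]2(CCC2)[O:1]1`

As drawn, from left to right, either reaction is a 1,3-dipolar cycloaddition of a nitrile oxide to a carbonyl group.

Same in both reactions: the carbonyl partner is cyclobutanone, a four-membered carbon ring with C5 as the carbonyl carbon and O1 as its oxygen. The other partner in both is a nitrile oxide, the chain C8, N4, O3, with a formal positive charge on N4 and a formal negative charge on O3. Two bonds form, C8-O1 and O3-C5. No bond breaks outright: O1-C5 drops to a single bond, and C8-N4, drawn triple in the nitrile oxide, is drawn double in the product. The one change is the group on C8: a hydrogen atom in the hydrogen member, a chlorine atom in the chloro member. It sits directly on a reacting atom, the carbon that takes the new bond to O1. Each product is a spiro compound: C5 is shared by the four-membered ring and a new five-membered ring of C5, O1, C8, N4 and O3.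

One set of geometries, from B3LYP-D3(BJ)/def2-SVP, serves both kinds of energy, and the harmonic frequencies come from there too; which barrier is the lower is said only for gaps over 1.0 kcal/mol; every barrier below is computed at B3LYP-D3(BJ)/def2-SVP in the gas phase; for either member a barrier is the height above the separated molecules; a free energy here means 298.15 K and an ideal gas at 1 atm for every molecule; the free energy, unlike the electronic energy, counts that two separate molecules give up free motion to reach one saddle point.

In electronic energy the barrier is 14.4 kcal/mol for the hydrogen member and 8.4 kcal/mol for the chloro member; between the two lies a gap of 6.0 kcal/mol, the chloro member being the lower.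

In free energy one finds a barrier of 27.9 kcal/mol for the hydrogen member and of 23.3 kcal/mol for the chloro member; between the two lies a gap of 4.6 kcal/mol, the chloro member being the lower.

From electronic energy to free energy the hydrogen member's barrier moves by +13.5 kcal/mol and the chloro member's by +14.9 kcal/mol; the chloro member's barrier less the hydrogen member's makes a gap of -6.0 kcal/mol before the change and of -4.6 kcal/mol after, a move of 1.4 kcal/mol.

With 38 pairs of 39 reactions of this class counted, a gap moves by 0.6 kcal/mol in the median where a barrier moves by 13.4 kcal/mol (sizes alone), and by 1.4 kcal/mol or less in eight pairs of ten; counted over the 33 pairs whose gap is called in electronic energy: the same order in free energy in 28, the other order in none, too close to call in 5; the count takes in this pair too.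

Turning to a further pair of the class, carry the gap over from electronic energy to free energy unchanged and allow 1.4 kcal/mol, which covers eight cases of ten; a barrier by itself moves by 13.4 kcal/mol in the median, at least twice as far as a gap (0.6 kcal/mol); what is counted is what the change of the kind of energy does to a pair's gap, not the error of the harmonic treatment.

Worked on this pair: a move of 1.4 kcal/mol, within the allowance of 1.4 kcal/mol; the chloro member has the lower barrier in electronic energy and in free energy alike: the order holds.

How often such an estimate holds was counted on some computed cases of the class; for further cases it may hold less often.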